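Which bonds have to be made and broken, and between which labelled atoms, in `C[N-:6][N+:2]#[C:9]C(F)(F)F.C[C:1]#[C:4]C=O>>C[n:6]1[n:2][c:9](C(F)(F)F)[c:1](C)[c:4]1C=O`?

The step drawn here, read from left to right, is a 1,3-dipolar cycloaddition of a nitrile imine to an alkyne.

What is made? Two bonds form, C9-C1 and N6-C4, each between an atom of the nitrile imine and an atom of the alkyne.

What is broken? No atom leaves its partner, and no bond drawn on the left is gone on the right. C9-N2 and C1-C4 are triple bonds on the left and ring bonds on the right.

What are the two molecules on the left? The nitrile imine is an open chain N6, N2, C9, with the formal negative charge on N6 and the formal positive charge on N2. The alkyne is a four-carbon aldehyde whose triple bond joins C1 and C4.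

What sits at the atoms that meet? C9 bears the trifluoromethyl group and meets C1, which bears a methyl group. N6 bears a methyl group and meets C4, which bears the formyl group. N2 bears no group.

What stands on the right? A single neutral molecule, a pyrazole: a ring of five atoms, running N6, N2, C9, C1, C4 and back to N6.

All energies are electronic energies in the gas phase; reaction energies are differences between the separate, relaxed molecules of the two sides; the two levels differ in how the energy is computed, not in the structures: the geometries are those of B3LYP-D3(BJ)/def2-SVP. At B3LYP-D3(BJ)/def2-SVP this step's reaction energy is -119.6 kcal/mol; at B3LYP-D3(BJ)/def2-TZVP it is -109.2 kcal/mol, a shift of +10.4 kcal/mol. Within the class, over 384 counted steps, the median shift is +8.7 kcal/mol and eight of ten fall between +7.9 kcal/mol and +10.2 kcal/mol; this step is among those counted and lies over that span. As to a further step of the class, the reaction energy at B3LYP-D3(BJ)/def2-TZVP is estimated as the one at B3LYP-D3(BJ)/def2-SVP plus 8.7 kcal/mol; 1.5 kcal/mol is the margin, as far as that span reaches from the median; that margin is on the change of level alone. For this step the rule yields -119.6 kcal/mol plus 8.7 kcal/mol, that is -110.9 kcal/mol, against -109.2 kcal/mol at B3LYP-D3(BJ)/def2-TZVP; the two values lie 1.7 kcal/mol apart, outside the margin.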